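`C[N+:2]([B-:7](F)(F)[CH2:6][C:1](c1c(F)c(F)c(F)c(F)c1F)=[CH2:9])=[CH2:5]>>C[N:2]([B:7](F)F)[CH2:5][CH2:9][C:1](c1c(F)c(F)c(F)c(F)c1F)=[CH2:6]`

`C[N+:2]([B-:7](F)(F)[CH2:6][C:1](c1cccc(Cl)c1)=[CH2:9])=[CH2:5]>>C[N:2]([B:7](F)F)[CH2:5][CH2:9][C:1](c1cccc(Cl)c1)=[CH2:6]`

The two reactions shown share their class: either one, taken from left to right as drawn, is a transfer of the allyl group from boron to the imine carbon within the adduct of an allylborane with an imine, over a ring of six, giving an aminoborane.

Common to both members is the labelled core: I write it out once. The left-hand side is a single molecule, the adduct. N2 carries a positive formal charge, a methyl group and a double bond to the methylene carbon C5, and it is bonded to B7. B7 carries a negative formal charge and two fluorines, and it holds C6, a methylene carbon attached to C1. C1 has a double bond to the terminal methylene carbon C9. The right-hand side is again a single molecule, the aminoborane, with no formal charge on N2 or B7.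

New on the right-hand side: the bond C9-C5, which gives a chain running from N2 through C5 and C9 to C1. Gone: C6-B7 breaks, leaving B7 bonded to N2 and its two fluorines. The drawn double bonds change places as well: N2-C5 drops to a single bond, C9-C1 drops to a single bond, and C1-C6 rises to a double bond. C6 is the terminal methylene carbon on the right-hand side.

The one group that is changed stands on C1: a pentafluorophenyl group in the pentafluorophenyl member, a 3-chlorophenyl group in the 3-chlorophenyl member. On both sides of each reaction it is bonded directly to C1, an atom whose bonds change. Its fluorines, or its chlorine, stand further off on the ring.

Gas phase and electronic energy are common to the four reaction energies; reactants and products keep the structures optimised at B3LYP-D3(BJ)/def2-SVP, at whichever level their energy is computed; two reaction energies within 1.0 kcal/mol of each other are too close to call; otherwise the more negative one is named as the lower; right-hand side less left-hand side, taken between the reactant and the product, each at its lowest located minimum: that is either member's reaction energy.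

The pentafluorophenyl member has a reaction energy of -21.3 kcal/mol at B3LYP/def2-SVP, the 3-chlorophenyl member one of -23.9 kcal/mol; the 3-chlorophenyl member's reaction energy is the lower of the two, by 2.6 kcal/mol.

Taken at B3LYP-D3(BJ)/def2-SVP, the reaction energy is -23.8 kcal/mol in the pentafluorophenyl member's case and -24.3 kcal/mol in the 3-chlorophenyl member's: a difference of 0.5 kcal/mol, too close to call.

The difference, the 3-chlorophenyl member's reaction energy less the pentafluorophenyl member's, is what a formal exchange would cost or give: the 3-chlorophenyl member's reaction forwards together with the pentafluorophenyl member's backwards.

Between B3LYP/def2-SVP and B3LYP-D3(BJ)/def2-SVP the shifts in reaction energy are -2.5 kcal/mol for the pentafluorophenyl member, -0.4 kcal/mol for the 3-chlorophenyl member; with its sign, the difference is -2.6 kcal/mol before and -0.5 kcal/mol after the change, 2.1 kcal/mol apart.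

Within the class (182 counted pairs from 134 reactions), by size, reaction energies shift by 0.6 kcal/mol in the median and differences change by 0.6 kcal/mol; eight in ten differences change by no more than 1.5 kcal/mol; 123 pairs can be ranked at B3LYP/def2-SVP, and at B3LYP-D3(BJ)/def2-SVP the ranking is unchanged in 85, reversed in 3 and lost, as too close, in 35; the pairs counted for the class include this pair.

If a further pair from the class is to be judged, the difference at B3LYP/def2-SVP is kept as the estimate at B3LYP-D3(BJ)/def2-SVP, with 1.5 kcal/mol either way covering eight cases out of ten; in 85 of the 123 ranked pairs the lower member stays the same; in this class one reaction energy alone shifts no more than a difference changes: 0.6 kcal/mol against 0.6 kcal/mol in the median; the accuracy of either level is not what these counts test.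

Carried over unchanged, this pair's difference would be off by 2.1 kcal/mol, outside the 1.5 kcal/mol allowed; at B3LYP/def2-SVP the lower reaction energy belongs to the 3-chlorophenyl member; at B3LYP-D3(BJ)/def2-SVP the call is too close.

How often such an estimate holds was counted on some computed cases of the class; for further cases it may hold less often.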